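How high is the barrier in this step? We put the step on our board, a ketone beside an iridium hydride complex: `c1ccc([C:3](CCc2cnnn2-c2ccsc2)=[O:6])cc1.[IrH+:5]1<-2<-3<-4<-5(<-[NH2:1]CC[N:7]1S(=O)(=O)c1ccc(C)cc1)<-[cH-]1[cH]5[cH]4[cH]2[cH]31>>c1ccc([C@@H:3](CCc2cnnn2-c2ccsc2)[OH:6])cc1.[Ir+:5]<-1<-2<-3<-45([NH:1]CC[N:7]5S(=O)(c5ccc(cc5)C)=O)<-[cH]5[cH-]4[cH]1[cH]3[cH]52`. In kind, the step is a transfer of two hydrogens, one from iridium and one from nitrogen, to a carbonyl group. Reading the drawing, Ir5 carries H5, N1 carries H1, and the ketone carbon C3 carries O6, a phenyl ring and a carbon chain ending in a triazole ring with a thiophene ring on it. The origin of both geometries and energies is a neural network potential named OrbMol v2. The ligands on Ir5 at the start include cyclopentadienyl and a tosylated ethylenediamine. The charges drawn on the metal and on its ring cancel, and the complex is neutral. At the start and at the end the two drawn molecules lie together as one complex. As the drawing has it, C3-H5 and O6-H1 form while Ir5-H5 and N1-H1 break.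

The forecaster saw the structures, the type of step, the method and a remark on the start, and no number. The forecaster began from a neutral iridium hydride whose amine proton, H1, already held a hydrogen bond to O6, and took that contact as the reason for a single concerted but asynchronous passage, with H5 moving first to C3 and H1 following to O6 at little separate cost. The tosyl group on N7 withdrew charge and, in the forecaster's reasoning, let that nitrogen donate into the emptying metal orbital, which helped the amido product while leaving the iridium less hydridic, but the forecaster was mistaken about the donor: tosyl weakens donation by N7, and it is mainly the deprotonated N1 that donates. The forecaster reasoned that the aryl group on C3 had to give up its conjugation, a cost partly repaid by a favourable contact between the aromatic ring and the ring ligand at the saddle point, and it set aside the remote triazole and thiophene as little more than a source of dispersion. Counting from the hydrogen-bonded minimum, the forecaster judged the barrier small. For the energy change, the forecaster weighed the new carbon-hydrogen and oxygen-hydrogen bonds against the strong iridium-hydrogen bond, the nitrogen-hydrogen bond and the carbonyl pi bond, kept the alcohol hydrogen-bonded to the amido nitrogen or sulfonyl group, and called the step slightly uphill. With hydride leading in such a step, the forecaster expected a fairly central, slightly late saddle point.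

Now we turn to the calculation. OrbMol v2 aims to copy ωB97M-V/def2-TZVPD, and a small network trained at this level on like steps corrected its electronic energies. Zero-point energy is left out of the electronic energies, while a hydrogen moves in this step. Barriers count from the starting minimum, as gas-phase electronic energy. We find a saddle point 23.2 kcal/mol above the start. One arrangement and conformer of the partners was followed, and a lower one is not ruled out. On the barrier the forecaster gave 9.0 kcal/mol, which is 14.2 kcal/mol too low. The step ends 8.1 kcal/mol above its start. That leaves 15.1 kcal/mol for the reverse step. The forecast of 2.0 kcal/mol for end minus start came out 6.1 kcal/mol too low.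

We follow the hydride first. Ir5-H5 runs from 1.59 Å in the starting form to 1.86 Å at the top of the barrier, and the guess for Ir5-H5 in the transition state, 1.74 Å, came out 0.12 Å too short. C3-H5 runs from 1.21 Å at the top of the barrier to 1.09 Å in the final form, and the guess of 1.50 Å for C3-H5 at the transition state turned out 0.29 Å too long. At the saddle point the hydride lies nearer to carbon than to the metal but still bridges both, and the proton is on the move. Then we follow the proton. N1-H1 goes from 1.02 Å in the starting form to 1.21 Å at the top of the barrier, and the angle N1-H1-O6 measures 164° at the top of the barrier. No length is given for O6-H1 in the transition state, where the method is less sure. In the final form O6-H1 reads 0.97 Å. We finish with the heavy atoms. In the starting form O6-C3 is 1.22 Å, at the top of the barrier 1.33 Å, in the final form 1.42 Å. In the starting form Ir5-N1 is 2.14 Å, at the top of the barrier 2.08 Å, in the final form 1.92 Å, and Ir5-N7 moves from 2.12 Å through 2.06 Å at the top of the barrier to 2.04 Å. The aromatic ring on C3 faces the ring ligand of Ir5, and the opposite arrangement was not computed. Just this one step of the cycle was computed.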